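A: The step as drawn is `c1cc(ccc1)C[N:5]1CCc2c(nc(N)nc2C1)NCCCC.[Br:8][CH2:9]c1ccc(F)cc1>>CCCCNc1nc(N)nc2c1CC[N@+:5](Cc1ccccc1)([CH2:9]c1ccc(F)cc1)C2.[Br-:8]`. Look at the reacting atoms. N5 is a ring nitrogen of the substrate. It carries a benzyl group and two ring methylenes, one of them bonded directly to the aromatic ring that bears the butylamino and amino groups.

B: And on the other partner?

A: C9 is a methylene between Br8 and a benzene ring, with fluorine para to it.

B: What has to change?

A: One bond forms, N5-C9, and one breaks, C9-Br8; both sit on C9. In the product N5 bears four carbons and a formal positive charge, and Br8 is a bromide ion. The change drawn is a halide displacement at carbon by a tertiary amine.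

B: Then the questions are plain. At the saddle point, how long are those two bonds? How much bonding does each carry? Which partner gives electrons? What is the barrier?

A: Take the lengths. The calculation places 1.99 Å for N5-C9 and 2.60 Å for C9-Br8 at the saddle point.

B: What are the lengths on the two sides of it?

A: Beside those stand C9-Br8 at 1.96 Å at the reactant end of the path and N5-C9 at 1.54 Å at the product end of the path.

B: And the bonding in each?

A: On that, GFN2-xTB gave charges and Wiberg bond orders. The saddle point carries a bond order of 0.36 for N5-C9 at the transition state and a bond order of 0.43 for C9-Br8.

B: Which partner gives electrons?

A: The substrate has given up charge at the saddle point, and the fluorobenzyl bromide has taken up charge at the saddle point.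

B: That leaves the height. How high is it?

A: OrbMol v2 (a neural network potential) gave geometries and energies. Note that numbers mean gas-phase free energy (1 atm, 298 K, low modes after Grimme), counted from the partners' complex, except where stated. The step has a 27.2 kcal/mol barrier. One starting conformer stands behind the barrier. The potential imitates ωB97M-V in def2-TZVPD.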